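`C[C:4](=O)[O:3]/[CH:1]=[N:8]/O`

The bonds to be made and broken, C4-N8 and C4-O3, pose the question: in `C[C:4](=O)[O:3]/[CH:1]=[N:8]/O>>C[C:4](=O)[N:8](O)[CH:1]=[O:3]`, what happens at the labelled atoms, and what barrier does the step carry at each of two levels of calculation? The bonds that change in this step: a carbon-nitrogen bond forms, a carbon-oxygen bond breaks, a carbon-oxygen single bond becomes a double bond and a carbon-nitrogen double bond becomes a single bond; the members of its class, steps that start from one molecule, drawn from two public data sets and recomputed here, share this pattern. Membership goes by the changing bonds and by which of them share an atom, not by what else the molecule bears; the largest member has 9 non-hydrogen atoms. The reactant is an oxime: C1 carries one hydrogen and is double-bonded to N8, and N8 carries a hydroxyl group. C1 is also bonded to O3, the ester oxygen of an acetate, whose carbonyl carbon C4 bears a methyl group and a double-bonded oxygen. One atom, C1, separates O3 from N8, and nothing in the drawing joins C4 to N8. In this step the acetyl group passes from O3 to N8: C4-O3 breaks and C4-N8 forms. In the same step C1-O3 rises to a double bond and C1-N8 drops to a single bond. At the saddle point the reacting atoms C4, O3, C1 and N8 form a ring of four atoms. What is new in the product is a nitrogen with two acyl groups: N8 bears the acetyl group through C4, the formyl group through C1, and the hydroxyl group. Barriers from the minimum at the reactant end of the path, in electronic energy, in the gas phase, on geometries optimised at B3LYP-D3(BJ)/def2-SVP. This step's barrier reads 25.1 kcal/mol at B3LYP-D3(BJ)/def2-SVP and 26.7 kcal/mol at ωB97M-V/def2-TZVP, a move by +1.6 kcal/mol. Eight of ten of the 50 steps of its class computed alike show a move between +0.1 kcal/mol and +4.7 kcal/mol, with a median of +1.5 kcal/mol: this step lies inside that span. A median move of +1.5 kcal/mol is less than the scatter around it: the allowance counts for more than the median; take the barrier at B3LYP-D3(BJ)/def2-SVP of a next step computed alike and add the median of its class; the barrier at ωB97M-V/def2-TZVP should lie within 3.2 kcal/mol of that: in the class itself that held for eight of ten or more of the steps. With nothing added this step's barriers at B3LYP-D3(BJ)/def2-SVP and at ωB97M-V/def2-TZVP lie 1.6 kcal/mol apart; adding the median gives 26.6 kcal/mol and leaves 0.1 kcal/mol: within the allowance. This step belongs to the 50 steps counted.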